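`COC(=O)C[C@:8]12O[C@H:9]([CH:5]=[CH:4]1)[C:2](C(F)(F)F)=[C:7]2C(F)(F)F>>COC(=O)C[c:8]1o[cH:9][cH:5][cH:4]1.FC(F)(F)[C:2]#[C:7]C(F)(F)F`

`FC(F)(F)[C:2]1=[C:7](C(F)(F)F)[C@:8]2(C3OCCO3)O[C@H:9]1[CH:5]=[CH:4]2>>FC(F)(F)[C:2]#[C:7]C(F)(F)F.C1COC([c:8]2o[cH:9][cH:5][cH:4]2)O1`

Each of the two reactions drawn here, read from left to right, is a retro-Diels-Alder loss of an alkyne from a 7-oxanorbornadiene to a furan.

Only one thing differs between the two structures: the group on C8. The (methoxycarbonyl)methyl member carries a methylene there, and that methylene bears a methyl ester. The 1,3-dioxolan-2-yl member carries a five-membered ring with two oxygens, attached through the carbon that lies between them. Each reactant is a bicycle: a six-membered carbon ring spanned by an oxygen bridge. The bridging oxygen joins C8 to C9. On one side, C8 and C9 are linked through C4 and C5, which are drawn with a double bond between them. On the other side they are linked through C7 and C2, also drawn with a double bond between them, and each of these two atoms bears a trifluoromethyl group. C9 carries a hydrogen.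

Two bonds break in both members, C8-C7 and C9-C2. No atoms that were apart become bonded. The remaining changes lie in bonds already present: C2-C7 becomes a triple bond, C8-C4 rises to a double bond, C5-C9 rises to a double bond, and C4-C5 drops to a single bond. The changed group sits directly on C8, an atom of a bond that breaks.

Each reaction gives two products. One is the same alkyne in both, with a trifluoromethyl group on C2 and on C7. The other is a furan, a five-membered ring of four carbons and one oxygen. In it the changed group stands on C8, next to the ring oxygen, and C9, on the other side of that oxygen, keeps its hydrogen.

No lower barrier is named where the two lie within 1.0 kcal/mol; either member's barrier starts from the reactant at its lowest located minimum; no structure is optimised anew in the solvent model: the geometries are the gas-phase ones; all barriers here are electronic energies from one level, B3LYP-D3(BJ)/def2-SVP.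

In the gas phase the calculation gives 32.5 kcal/mol for the (methoxycarbonyl)methyl member and 34.3 kcal/mol for the 1,3-dioxolan-2-yl member: the two lie 1.8 kcal/mol apart, and the (methoxycarbonyl)methyl member has the lower barrier.

The barriers in a conductor-like polarizable continuum model of toluene are 32.6 kcal/mol for the (methoxycarbonyl)methyl member and 34.1 kcal/mol for the 1,3-dioxolan-2-yl member, a gap of 1.5 kcal/mol with the (methoxycarbonyl)methyl member as the lower.

Going from the gas phase to the conductor-like model of toluene, the barrier of the (methoxycarbonyl)methyl member moves by +0.1 kcal/mol, that of the 1,3-dioxolan-2-yl member by -0.2 kcal/mol; with its sign, as the 1,3-dioxolan-2-yl member's barrier less the (methoxycarbonyl)methyl member's, the gap reads +1.8 kcal/mol and then +1.5 kcal/mol: a move of 0.3 kcal/mol.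

Across 202 counted pairs of 157 reactions in this class, the sizes of the moves have these medians: 0.1 kcal/mol for a barrier, 0.1 kcal/mol for a gap; for eight of ten gaps the move is 0.2 kcal/mol or less; of the 95 pairs whose gap is called in the gas phase, the order in the conductor-like model of toluene is the same in 93, the reverse in none and too close to call in 2; this pair is one of those counted.

Turning to a further pair of the class, carry the gap over from the gas phase to the conductor-like model of toluene unchanged and allow 0.2 kcal/mol, which covers eight cases of ten; a barrier's own median move, 0.1 kcal/mol, does not exceed a gap's 0.1 kcal/mol; what is counted is what the change of medium does to a pair's gap, not the error of the continuum model.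

Worked on this pair: a move of 0.3 kcal/mol, beyond the allowance of 0.2 kcal/mol; the (methoxycarbonyl)methyl member has the lower barrier in the gas phase and in the conductor-like model of toluene alike: the order holds.

How often such an estimate holds was counted on some computed cases of the class; for further cases it may hold less often.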